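For the step `C/[CH:4]=[CH:5]\[CH:3]=[CH2:7].Fc1cc(F)cc([CH:2]=[O:8])c1>>C[C@@H:4]1[CH:5]=[CH:3][CH2:7][O:8][C@H:2]1c1cc(F)cc(F)c1`, what barrier does each level of theory assign to the same saddle point, and how far do the values differ from level to level?

Two new bonds have to be made, C4-C2 and C7-O8, and no drawn bond is broken outright. The carbonyl bond C2-O8 drops to a single bond, as do C4-C5 and C3-C7 of the diene, while C5-C3 rises to a double bond. In the product, C4 carries the methyl group, C2 carries the difluorophenyl ring, and C4, C5, C3, C7, O8 and C2 make up a six-membered ring. As drawn, from left to right, this step is a hetero-Diels-Alder reaction of a diene with a heterodienophile.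

The saddle point and the minima on both sides were optimised at B3LYP-D3(BJ)/def2-SVP in gas phase. At the saddle point the reacting atoms form a ring of six atoms, and its shape is endo. Every other level is a single-point energy on those optimised structures. Two things remain open. What barrier does each level give for this saddle point? And what reaction energy does each level give?

For the energies, what follows is electronic energy at B3LYP-D3(BJ)/def2-SVP in the gas phase, with each barrier counted from the separated molecules, wherever nothing else is named. The reference value is a 23.2 kcal/mol barrier at B3LYP-D3(BJ)/def2-SVP in the gas phase, in electronic energy, above the separated molecules. The first single point gives a 33.3 kcal/mol barrier at B3LYP/6-31G(d)//B3LYP-D3(BJ)/def2-SVP in the gas phase, in electronic energy, above the separated molecules. The second, in the same basis set, gives a 22.5 kcal/mol barrier at B3LYP-D3(BJ)/6-31G(d)//B3LYP-D3(BJ)/def2-SVP in the gas phase, in electronic energy, above the separated molecules. The third single point brings a 26.8 kcal/mol barrier at B3LYP-D3(BJ)/def2-TZVP//B3LYP-D3(BJ)/def2-SVP in the gas phase, in electronic energy, above the separated molecules. The fourth, in the same basis set as the third, yields a 29.8 kcal/mol barrier at ωB97X-D/def2-TZVP//B3LYP-D3(BJ)/def2-SVP in the gas phase, in electronic energy, above the separated molecules.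

Now the two ends of the path. The optimised minima give a -22.5 kcal/mol reaction energy at B3LYP-D3(BJ)/def2-SVP in the gas phase, in electronic energy, between the separate, relaxed molecules of the two sides. The first single point on those minima has a -14.6 kcal/mol reaction energy at B3LYP/6-31G(d)//B3LYP-D3(BJ)/def2-SVP in the gas phase, in electronic energy, between the separate, relaxed molecules of the two sides. The second has a -22.6 kcal/mol reaction energy at B3LYP-D3(BJ)/6-31G(d)//B3LYP-D3(BJ)/def2-SVP in the gas phase, in electronic energy, between the separate, relaxed molecules of the two sides. The third comes to a -16.5 kcal/mol reaction energy at B3LYP-D3(BJ)/def2-TZVP//B3LYP-D3(BJ)/def2-SVP in the gas phase, in electronic energy, between the separate, relaxed molecules of the two sides. The fourth comes to a -23.7 kcal/mol reaction energy at ωB97X-D/def2-TZVP//B3LYP-D3(BJ)/def2-SVP in the gas phase, in electronic energy, between the separate, relaxed molecules of the two sides.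

How far does each barrier lie from the reference value? The levels come in the same order. For the first single point, set against B3LYP-D3(BJ)/def2-SVP, B3LYP/6-31G(d)//B3LYP-D3(BJ)/def2-SVP raises the barrier, counted from the separated molecules, by 10.1 kcal/mol; both barriers are in electronic energy in the gas phase. For the second, set against B3LYP-D3(BJ)/def2-SVP, B3LYP-D3(BJ)/6-31G(d)//B3LYP-D3(BJ)/def2-SVP moves the barrier, counted from the separated molecules, by 0.7 kcal/mol: the two values count as about the same; both barriers are in electronic energy in the gas phase. For the third, set against B3LYP-D3(BJ)/def2-SVP, B3LYP-D3(BJ)/def2-TZVP//B3LYP-D3(BJ)/def2-SVP raises the barrier, counted from the separated molecules, by 3.6 kcal/mol; both barriers are in electronic energy in the gas phase. For the fourth, set against B3LYP-D3(BJ)/def2-SVP, ωB97X-D/def2-TZVP//B3LYP-D3(BJ)/def2-SVP raises the barrier, counted from the separated molecules, by 6.6 kcal/mol; both barriers are in electronic energy in the gas phase.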